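`N#C[C:9]1=[CH:2]CC[CH:4]=[CH:6]1.C=C[CH:3]=[O:1]`

Let us start with the bonds. C2-C3 forms and C4-O1 forms; those are the two new bonds, and everything else is a shuffle of double bonds among the same six atoms. We draw the ring diene `N#C[C:9]1=[CH:2]CC[CH:4]=[CH:6]1` on the left. Its C9 carries the cyano group, C9 is doubly bonded to C2, and C6 is doubly bonded to C4, with C9 and C6 joined by a single bond. On the right we draw `C=C[CH:3]=[O:1]`, and here it is the carbonyl group, C3 and O1, that reacts, while the vinyl group stays as a spectator on C3.

Now we push the lines. C2-C9 drops to a single bond. C6-C4 drops to a single bond. C3-O1 drops to a single bond. C9-C6 rises to a double bond. What we get is `C=C[C@H:3]1[C@H:2]2CC[C@H:4]([CH:6]=[C:9]2C#N)[O:1]1`, an oxygen bridge across the old carbocycle, with the cyano group still on C9 and the vinyl group still on C3. At the saddle point the reacting atoms form a ring of six atoms, and the approach located is the exo one.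

Before we write any energy, the convention: the level is B3LYP-D3(BJ)/def2-SVP in the gas phase and the energies are given in electronic energy, unless something else is named; a barrier is counted from the separated molecules. The saddle point and the minima on both sides were optimised at that level, and every other level is a single point on those structures.

So what do we want to know? How high is the barrier at the geometry's own level? What number does each of the other levels attach to this same saddle point? And by how much does each differ from the starting value?

For the barrier at the geometry's own level we find a 21.1 kcal/mol barrier in electronic energy above the separated molecules at B3LYP-D3(BJ)/def2-SVP in the gas phase. Next on the board comes a 30.1 kcal/mol barrier in electronic energy above the separated molecules at B3LYP/def2-SVP//B3LYP-D3(BJ)/def2-SVP in the gas phase. Beside it we write a 29.5 kcal/mol barrier in electronic energy above the separated molecules at B3LYP/6-31G(d)//B3LYP-D3(BJ)/def2-SVP in the gas phase. Then we have a 23.2 kcal/mol barrier in electronic energy above the separated molecules at M06-2X/6-31G(d)//B3LYP-D3(BJ)/def2-SVP in the gas phase. The remaining entry is a 19.1 kcal/mol barrier in electronic energy above the separated molecules at PBE0-D3(BJ)/def2-SVP//B3LYP-D3(BJ)/def2-SVP in the gas phase.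

Now the shifts, in the same order of levels. Set against B3LYP-D3(BJ)/def2-SVP, B3LYP/def2-SVP//B3LYP-D3(BJ)/def2-SVP raises the barrier, counted from the separated molecules, by 8.9 kcal/mol, both in electronic energy in the gas phase. Set against B3LYP-D3(BJ)/def2-SVP, B3LYP/6-31G(d)//B3LYP-D3(BJ)/def2-SVP raises the barrier, counted from the separated molecules, by 8.3 kcal/mol, both in electronic energy in the gas phase. Set against B3LYP-D3(BJ)/def2-SVP, M06-2X/6-31G(d)//B3LYP-D3(BJ)/def2-SVP raises the barrier, counted from the separated molecules, by 2.1 kcal/mol, both in electronic energy in the gas phase. Set against B3LYP-D3(BJ)/def2-SVP, PBE0-D3(BJ)/def2-SVP//B3LYP-D3(BJ)/def2-SVP lowers the barrier, counted from the separated molecules, by 2.0 kcal/mol, both in electronic energy in the gas phase.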